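Question: how does the ring-forming step `C[CH:9]=[N+:2]=[N-:3].C[C:5](C)=[CH:1]C=O>>C[C@H:9]1[N:2]=[N:3][C:5](C)(C)[C@@H:1]1C=O` proceed, and what does it cost?

Two bonds have to be made, C9-C1 and N3-C5, and no bond is broken outright. In the drawn structures C1-C5 drops to a single bond, C9-N2 drops to a single bond, and the product keeps a double bond between the two nitrogen atoms. To name the molecules, partner A is `C[CH:9]=[N+:2]=[N-:3]`, which bears N2, N3 and C9, and partner B is `C[C:5](C)=[CH:1]C=O`, which bears C1 and C5. C9 carries a methyl group and a hydrogen, and N3 is the terminal nitrogen with the formal negative charge. On the other side, C5 carries two methyl groups, while C1 carries a hydrogen and the aldehyde group. The product ring as drawn has five members.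

Which partner gives electrons to which? Among the frontier orbitals, the gap from the HOMO of partner A to the LUMO of partner B at B3LYP-D3(BJ)/def2-SVP, 4.1 eV, is smaller than the gap from the HOMO of partner B to the LUMO of partner A at B3LYP-D3(BJ)/def2-SVP, 5.5 eV.

How close have the ends come at the saddle point? The five reacting atoms form a ring there, with the aldehyde carbonyl group s-trans to the C1-C5 double bond, and the optimised structure has 2.28 Å for C9-C1 and 2.16 Å for N3-C5 at the transition state. For scale, the finished ring shows a C9-C1 distance of 1.54 Å at the product end of the path and an N3-C5 distance of 1.50 Å.

How far has each new bond come? A word on definitions is needed here: the bond orders are of Wiberg's kind, in the IAO basis and the charges are IAO charges, at B3LYP-D3(BJ)/def2-SVP. By this count, the bond order of C9-C1 at the transition state, 0.30, and that of N3-C5, 0.34, are about the same. The calculation also finds a synchronicity of 0.93 at the transition state, and the path runs in one stage. The old multiple bond of partner B still has a bond order of 1.43 for C1-C5 at the transition state.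

Where between reactants and product does the saddle point lie? Computed over both contacts, on average the two forming bonds stand at 33% of their change in bond order. In the verdict of the calculation, the transition state is early.

How high is the climb, and where does the step end? The convention comes next: energies are given in electronic energy at ωB97M-V/def2-TZVP//B3LYP-D3(BJ)/def2-SVP in the gas phase, unless something else is named, and a barrier is counted from the separated molecules. The approach of the two molecules meets a barrier in electronic energy above the separated molecules at ωB97M-V/def2-TZVP//B3LYP-D3(BJ)/def2-SVP in the gas phase that comes to 11.4 kcal/mol. Ring closure ends with a reaction energy in electronic energy between the separate, relaxed molecules of the two sides at ωB97M-V/def2-TZVP//B3LYP-D3(BJ)/def2-SVP in the gas phase that comes to -39.8 kcal/mol.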